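Exam question: follow the step `C/[N:8]=[N+:2](\C)[N-:3]C(=O)C(F)F.Br[C:5]#[CH:4]>>C[N:8]1[N:2](C)[N:3](C(=O)C(F)F)[CH:4]=[C:5]1Br` from the reactant end to the product end, and say which bonds change, how high the barrier stands and how the new bonds relate to each other.

Start with the three nitrogens of `C/[N:8]=[N+:2](\C)[N-:3]C(=O)C(F)F`. N8 sits at one end of the chain, carries a methyl group and is drawn double-bonded to N2. N2, the middle atom, carries a second methyl group and the formal positive charge. N3, at the other end, carries the formal negative charge and is bonded to the carbonyl carbon of a difluoroacetyl group. The other reactant, `Br[C:5]#[CH:4]`, is a terminal alkyne: C5 carries the bromine, and C4, its neighbour across the triple bond, carries a hydrogen. As drawn, from left to right, this step is a 1,3-dipolar cycloaddition of an azimine to an alkyne.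

The drawn product `C[N:8]1[N:2](C)[N:3](C(=O)C(F)F)[CH:4]=[C:5]1Br` says what has to happen. Two bonds form, N8-C5 and N3-C4. The product is drawn as a ring of five atoms, in the order N8, N2, N3, C4, C5. Each substituent stays where it was: the methyl groups on N8 and N2, the difluoroacetyl group on N3, the bromine on C5, the hydrogen on C4. N8-N2 drops to a single bond, C5-C4 is drawn double in the ring, and the formal charges of the reactant are gone from the drawing.

Now to the path itself. Throughout, barriers are counted from the complex of the two partners; unless something else is named they are given in electronic energy, in the gas phase, at B3LYP-D3(BJ)/def2-SVP. For the bonds, the charges are IAO charges and the bond orders are of Wiberg's kind, in the IAO basis.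

The atoms to look at are N8 and C5, and N3 and C4, the ends of the two new bonds. At 24% of the stretch of the path in which the bonds change the electronic energy at B3LYP-D3(BJ)/def2-SVP in the gas phase is 11.3 kcal/mol above the complex of the two partners, with N8-C5 at 2.38 Å (bond order 0.16), N3-C4 at 2.34 Å (0.15).

Where does the transition state lie? The transition state comes at 40% of the stretch of the path in which the bonds change. Judged by how far the bond changes have come at the transition state, 29% on average (under 40% early, over 60% late), the transition state is early; the per cent of the stretch says where it lies on the way, which is another measure.

How high does it stand? The saddle point carries a barrier of 13.3 kcal/mol in electronic energy above the complex of the two partners at B3LYP-D3(BJ)/def2-SVP in the gas phase. Right beside it stands a barrier of 16.6 kcal/mol in electronic energy above the complex of the two partners at ωB97M-V/def2-TZVP//B3LYP-D3(BJ)/def2-SVP in the gas phase.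

Do N8-C5 and N3-C4 change together or one after the other? Along the path N8-C5 and N3-C4 change together. In numbers, N8-C5 reaches half of its change at 56% of the stretch of the path in which the bonds change, and N3-C4 reaches half of its change at 57% of that stretch. The path runs in one stage.

The atoms to look at again are N8, C5, N3 and C4. At 75% of the stretch of the path in which the bonds change the electronic energy at B3LYP-D3(BJ)/def2-SVP in the gas phase is 6.1 kcal/mol below the complex of the two partners, with N8-C5 at 1.78 Å (bond order 0.78), N3-C4 at 1.78 Å (0.74). The point at 75% of that stretch is not the path's end: its energy stands 55.8 kcal/mol above the minimum at the product end of the path. The calculation gives a -61.9 kcal/mol reaction energy in electronic energy between the minima at the two ends of the path at B3LYP-D3(BJ)/def2-SVP in the gas phase.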